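`C[C@H:7](c1c(F)c(F)c(F)c(F)c1F)[OH:8].C1C[C:5](=[O:3])C1>>C[C:7](c1c(F)c(F)c(F)c(F)c1F)=[O:8].C1C[CH:5]([OH:3])C1`

`C[C@H:7](c1ccoc1)[OH:8].C1C[C:5](=[O:3])C1>>C[C:7](c1ccoc1)=[O:8].C1C[CH:5]([OH:3])C1`

The two reactions drawn here belong to one class: read from left to right, each is an uncatalysed transfer of two hydrogens from an alcohol to a carbonyl group.

Between the two structures one group is changed, the substituent on C7: a pentafluorophenyl group in the pentafluorophenyl member, a 3-furyl group in the 3-furyl member. The pentafluorophenyl group is a six-membered carbon ring with a fluorine atom on each of its five remaining ring carbons. The 3-furyl group is a five-membered ring of four carbons and one oxygen, joined to C7 through a ring carbon that has no bond to the ring oxygen. The alcohol in each member is secondary: C7 carries a methyl group, the changed ring, the hydroxyl oxygen O8 with its hydrogen H8, and the hydrogen H7. The partner is the same in both members: cyclobutanone, a four-membered ring whose carbonyl carbon C5 bears O3. As drawn, the same bonds change in both members: H7-C5 and H8-O3 form, while H7-C7 and O8-H8 break. C7-O8 rises to a double bond and C5-O3 drops to a single bond. The changed group stands directly on C7, an atom at which a bond breaks, and it has no bond to C5 or O3. The products are a methyl ketone, with C7 as its carbonyl carbon bearing the methyl group and the changed ring, and cyclobutanol, in which C5 bears the former H7 and O3 bears the former H8.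

No structure is optimised anew for either level: the geometries are those of B3LYP-D3(BJ)/def2-SVP; a gap is called only where it is larger than 1.0 kcal/mol; electronic energy and the gas phase apply to every barrier here; for either member a barrier is the height above the separated molecules.

At M06-2X/def2-TZVP the calculation gives 30.8 kcal/mol for the pentafluorophenyl member and 25.9 kcal/mol for the 3-furyl member: the 3-furyl member has the lower barrier, by 4.9 kcal/mol.

The barriers at ωB97M-V/def2-TZVP are 31.6 kcal/mol for the pentafluorophenyl member and 26.9 kcal/mol for the 3-furyl member: the two lie 4.7 kcal/mol apart, and the 3-furyl member has the lower barrier.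

Going from M06-2X/def2-TZVP to ωB97M-V/def2-TZVP, the barrier of the pentafluorophenyl member moves by +0.8 kcal/mol, that of the 3-furyl member by +1.0 kcal/mol; the gap, the 3-furyl member's barrier less the pentafluorophenyl member's, goes from -4.9 kcal/mol to -4.7 kcal/mol: a move of 0.2 kcal/mol.

Over 257 counted pairs, made of 234 reactions of this class, the median size of a barrier's move is 1.3 kcal/mol, that of a gap's move 0.2 kcal/mol; 0.3 kcal/mol or less is the move of eight gaps in ten; 128 of the pairs have a gap that is called at M06-2X/def2-TZVP: at ωB97M-V/def2-TZVP the order is kept in 116 of these, turned round in none and too close to call in 12; this pair is among those counted.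

If a further pair of this class is in question, carry the gap over from M06-2X/def2-TZVP to ωB97M-V/def2-TZVP unchanged and allow 0.3 kcal/mol, which covers eight cases of ten; against a gap's 0.2 kcal/mol, a barrier's own median move is 1.3 kcal/mol: twice as much or more; none of these numbers says how accurate either level is.

For this pair the gap's move is 0.2 kcal/mol: within the 0.3 kcal/mol that covers eight cases of ten; the pair's order holds: the 3-furyl member has the lower barrier at M06-2X/def2-TZVP and at ωB97M-V/def2-TZVP.

How often such an estimate holds was counted on some computed cases of the class; for further cases it may hold less often.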